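We begin at the board with the step itself, `Cc1nn2c([CH:7]=[O:1])c(-c3ccc(F)cc3)nc2s1.[MnH:5]<-1<-2(<-[C-]#[O+])(<-[P:6](C)(C)CC[NH:4]2CC[P:8]1(C)C)<-[C-]#[O+]>>Cc1nn2c([CH2:7][O-:1])c(-c3ccc(F)cc3)nc2s1.[Mn+:5]<-1<-2(<-[C-]#[O+])(<-[C-]#[O+])<-[P:8](CC[NH:4]2CC[P:6]1(C)C)(C)C`, and with the bonds that change. As drawn, C7-H5 forms, and Mn5-H5 breaks. The step is the shift of a hydride from a pincer complex of manganese to a carbonyl group, as far as the ion pair. On Mn5 we read the hydride H5, on N4 we read the proton H4, and C7 is the aldehyde carbon, carrying O1 and attached to a fused heteroaromatic ring system with a fluorophenyl group. The source of the geometries and energies is the neural network potential OrbMol v2. Now we list what sits on the metal. At the start Mn5 carries two carbon monoxide ligands and an amine pincer with two dimethylphosphino arms. At the start the two drawn molecules form one complex, and the complex was taken as a singlet throughout.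

The forecaster was given the structures, the type of step, the method and a remark on the start, but no number. The forecaster judged H5 quite reactive, as the two dimethylphosphino arms and the amine pushed electron density onto Mn5, and it reckoned that the carbon monoxide ligands pulled back only part of that density. It reasoned that the methyl groups left room for the aldehyde to approach. It took the fused ring for electron-poor, probably mistakenly, as the ring is π-rich where the aldehyde sits and donates into the carbonyl, and on that premise it held that the ring activated C7 and helped to carry the negative charge building on O1. It expected H4 to hold O1 ever tighter as O1 turned into an alkoxide, and it took this as the main compensation for a costly separation of charge in the gas phase. It judged the step somewhat uphill, given an ion pair and an open site on the metal, and it placed the saddle point fairly late, with much of the hydrogen already transferred. It added that any contact already present at the start took nothing off the barrier, and it settled on a moderate value.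

Now the calculation takes over, and we look first at the hydrogen in flight. At the saddle point C7-H5 reads 1.60 Å, and the guess of 1.63 Å for C7-H5 in the transition structure lay 0.03 Å too long. At the transition state Mn5-H5 measures 1.69 Å, and the forecast of 1.74 Å for Mn5-H5 in the transition state was 0.05 Å too long. Next we check the amine proton and its partner. O1···H4 comes to 1.76 Å in the transition state, while N4-H4 comes to 1.03 Å at the saddle point. O1-C7 stands at 1.25 Å in the transition structure. We glance at the pincer too. Mn5-N4 is 2.13 Å at the transition state. Mn5-P6 is 2.24 Å at the saddle point, and Mn5-P8 reads 2.24 Å at the transition state. OrbMol v2 approximates ωB97M-V/def2-TZVPD, and a small network taught at that level on like steps corrected its electronic energies. We turn now to the energies. The zero is the starting minimum, in gas-phase electronic energy. The path climbs to a saddle point 5.2 kcal/mol above the start. Only one starting conformer and arrangement of the partners was followed. The guess for the barrier, 13.0 kcal/mol, came out 7.8 kcal/mol too high. Zero-point energy is not part of the electronic energies, and a hydrogen moves in this step. End minus start is 0.8 kcal/mol, too little to call one the lower. Where does H5 finish up? At the end H5 still bridges to Mn5, although the drawing gives no bond. We also follow the amine proton to the end of the step. H4 stays on N4, and at the end it holds O1 in an ion pair, and its own move was not followed. No bond lengths are given for the start and the end, as too few were checked.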